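`CC(C)(C)[N+:4](=[CH2:6])[O-:3].CS[C:8]#[CH:2]`

In both reactions you start from the same molecule, `[CH2:6]=[N+:4]([O-:3])C(C)(C)C`: C6 is its methylene end, O3 is the oxygen on N4, and N4 carries a tert-butyl group. In both it meets a terminal triple bond between C2 and C8. You also draw the same two new bonds, C6-C2 and O3-C8, and the reacting atoms form a ring of five atoms. For the methylthio member the whole change is `CC(C)(C)[N+:4](=[CH2:6])[O-:3].CS[C:8]#[CH:2]>>CS[C:8]1=[CH:2][CH2:6][N:4](C(C)(C)C)[O:3]1`.

So what have we altered? Only the group on C8: methyl in `[CH:2]#[C:8]C`, methylthio in `[CH:2]#[C:8]SC`. That group sits directly on a reacting atom, one that gains a bond. Now you have questions to ask. What happens to the barrier? What happens at the transition state, at C8 and at its neighbour? And where does the step end?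

Take the barrier, and a word on the energies comes with it: energies are given in electronic energy at ωB97M-V/def2-TZVP//B3LYP-D3(BJ)/def2-SVP in the gas phase, unless something else is named, and a barrier is counted from the separated molecules. In the calculation, from the methyl member to the methylthio member the barrier in electronic energy above the separated molecules at ωB97M-V/def2-TZVP//B3LYP-D3(BJ)/def2-SVP in the gas phase goes down by 1.9 kcal/mol, from 13.3 kcal/mol to 11.4 kcal/mol.

Now look at the two transition states. Which bond do you ask about first? Take O3-C8, the new bond that closes on the carbon carrying the group. O3-C8 at the transition state of the methylthio member, 2.31 Å, is longer than that bond at the transition state of the methyl member, 2.18 Å. Then turn to the other new bond, which ends on C2, the neighbour of C8. C6-C2 at the transition state of the methylthio member, 2.10 Å, is shorter than that bond at the transition state of the methyl member, 2.14 Å.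

How far have these bonds come? You need the convention here: bond orders are Wiberg bond orders in the IAO basis, at B3LYP-D3(BJ)/def2-SVP. For this pair, the mean share of their change in bond order that the two forming bonds have made at the transition state of the methyl member, 32%, and that at the transition state of the methylthio member, 31%, are about the same. And where on the path do these structures lie? The transition state is early in both members.

How evenly do the two bonds change? The optimised structures give the answer: the synchronicity at the transition state of the methylthio member, 0.77, is smaller than that at the transition state of the methyl member, 0.85.

Where does each step end? On the product side, the reaction energy in electronic energy between the separate, relaxed molecules of the two sides at ωB97M-V/def2-TZVP//B3LYP-D3(BJ)/def2-SVP in the gas phase for the methyl member, -50.6 kcal/mol, and that for the methylthio member, -50.5 kcal/mol, are about the same.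

What about the barrier at the level of the geometries? The barrier in electronic energy above the separated molecules at B3LYP-D3(BJ)/def2-SVP in the gas phase for the methyl member, 8.5 kcal/mol, is higher than that for the methylthio member, 5.3 kcal/mol.

And the O3-C8 distance at the transition state, how does it go with the barrier?

In this pair the lower barrier in electronic energy above the separated molecules at ωB97M-V/def2-TZVP//B3LYP-D3(BJ)/def2-SVP in the gas phase goes with the longer O3-C8 distance at the transition state.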